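`CC(=O)OC[C:4]([C-:2](C#N)[N+:5](c1ccccc1)=[CH2:7])=[O:9]`

Let me read the drawing. I start at C2. It carries the formal negative charge and a cyano group. Its neighbour N5 carries the formal positive charge and a phenyl group, and N5 is double-bonded to C7, a methylene end. The other neighbour of C2 is C4, a carbonyl carbon with O9 as its oxygen. C4 also holds a methylene that leads on to the ester group. Now the reaction as drawn: `CC(=O)OC[C:4]([C-:2](C#N)[N+:5](c1ccccc1)=[CH2:7])=[O:9]>>CC(=O)OC[C:4]1=[C:2](C#N)[N:5](c2ccccc2)[CH2:7][O:9]1`. The step drawn here, read from left to right, is a ring closure of an acyl azomethine ylide to a 4-oxazoline.

I count the changes. Following the bonds from O9, I pass C4, C2 and N5 and arrive at C7. Joining the two ends of that chain closes a ring. C7-O9 forms, and it is the one new bond. The product holds a five-membered ring. C2-C4 rises to a double bond. C4-O9 drops to a single bond. N5-C7 drops to a single bond. The two formal charges are gone in the product. N5 is neutral there and holds three single bonds. C7 is a methylene between N5 and O9, and O9 bridges C7 and C4. The cyano group stays on C2, the phenyl group stays on N5, and the ester side chain stays on C4.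

C7-O9 is my yardstick. I will follow it along the path. For that I need a convention for energies and bonds. The setting, unless another is named: electronic energy, B3LYP-D3(BJ)/def2-SVP, the gas phase, with a barrier measured from the minimum at the reactant end of the path. Charges are IAO charges and bond orders are Wiberg bond orders in the IAO basis.

How far apart are C7 and O9 on the climb? 24% into the stretch of the path in which the bonds change, the electronic energy at B3LYP-D3(BJ)/def2-SVP in the gas phase stands at 3.1 kcal/mol above the minimum at the reactant end of the path; C7-O9 is 2.31 Å long (bond order 0.19).

Where does the transition state lie? The transition state lies at 54% of the stretch of the path in which the bonds change.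

How high is the barrier? The calculation has a barrier of 4.4 kcal/mol above the minimum at the reactant end of the path, in electronic energy at B3LYP-D3(BJ)/def2-SVP in the gas phase. Beside it stands a barrier of 3.0 kcal/mol above the minimum at the reactant end of the path, in electronic energy at ωB97M-V/def2-TZVP//B3LYP-D3(BJ)/def2-SVP in the gas phase.

How far has the bond change come at the transition state? Judged by how far the bond change has come at the transition state, 36% (under 40% early, over 60% late), the transition state is early; the per cent of the stretch says where it lies on the way, which is another measure.

Where does C7-O9 reach the midpoint of its change? C7-O9 reaches half of its change at 64% of the stretch of the path in which the bonds change. The path runs in one stage.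

I return to C7 and O9. 78% into the stretch of the path in which the bonds change, the electronic energy at B3LYP-D3(BJ)/def2-SVP in the gas phase stands at 1.5 kcal/mol above the minimum at the reactant end of the path; C7-O9 is 1.74 Å long (bond order 0.64). The point at 78% of that stretch is not the path's end: its energy stands 8.2 kcal/mol above the minimum at the product end of the path. The step has a reaction energy that comes to -6.7 kcal/mol between the minima at the two ends of the path, in electronic energy at B3LYP-D3(BJ)/def2-SVP in the gas phase.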